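Student: People quote several numbers for the barrier of one azide and alkene step, so which number is the barrier?

Tutor: Let us start with the drawing, before any energy: `C=CC[N:4]=[N+:7]=[N-:5].CN(C)/[CH:1]=[CH:8]/C#N>>C=CC[N:4]1[N:7]=[N:5][C@H:8](C#N)[C@H:1]1N(C)C`. On the alkene, C1 carries the dimethylamino group and C8 carries the cyano group. On the azide, N4 carries the allyl group, N5 is the terminal nitrogen, and N7 stands between them. Two bonds form, N4-C1 and N5-C8, so a ring of five atoms closes through N4, N7, N5, C8 and C1. In that ring, C1-C8 drops to a single bond, and N4-N7 drops to a single bond too. The step drawn here, read from left to right, is a 1,3-dipolar cycloaddition of an azide to an alkene.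

So there is one saddle point to talk about. How high does it stand? And what becomes of that height when we change the kind of energy, then the level, then the medium? We need a convention to begin with: unless the sentence names something else, read every energy as electronic energy at ωB97M-V/def2-TZVP on geometries from B3LYP-D3(BJ)/def2-SVP in the gas phase and every barrier as measured from the separated molecules. Read that way, the step has a barrier that comes to 19.7 kcal/mol in electronic energy above the separated molecules at ωB97M-V/def2-TZVP//B3LYP-D3(BJ)/def2-SVP in the gas phase.

Now take the kinds of energy one at a time. Zero-point energy comes next, and the step shows a barrier that comes to 20.6 kcal/mol in electronic energy with zero-point energy above the separated molecules at ωB97M-V/def2-TZVP//B3LYP-D3(BJ)/def2-SVP in the gas phase. With enthalpy we find a barrier that comes to 20.0 kcal/mol in enthalpy above the separated molecules at ωB97M-V/def2-TZVP//B3LYP-D3(BJ)/def2-SVP in the gas phase. Free energy brings a barrier that comes to 33.7 kcal/mol in free energy (harmonic, 1 atm) above the separated molecules at ωB97M-V/def2-TZVP//B3LYP-D3(BJ)/def2-SVP in the gas phase.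

The vibrations can also be handled another way. The treatment of low modes after Grimme places the entropy of each vibration between that of a harmonic oscillator and that of a free rotor, nearer the rotor the softer the vibration, while zero-point energy and enthalpy stay harmonic. That treatment brings a barrier that comes to 34.4 kcal/mol in free energy (low modes after Grimme, 1 atm) above the separated molecules at ωB97M-V/def2-TZVP//B3LYP-D3(BJ)/def2-SVP in the gas phase.

The standard state is the next choice. The harmonic route then offers a barrier that comes to 31.8 kcal/mol in free energy (harmonic, 1 M) above the separated molecules at ωB97M-V/def2-TZVP//B3LYP-D3(BJ)/def2-SVP in the gas phase. The route with treated low modes offers a barrier that comes to 32.5 kcal/mol in free energy (low modes after Grimme, 1 M) above the separated molecules at ωB97M-V/def2-TZVP//B3LYP-D3(BJ)/def2-SVP in the gas phase.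

Next, keep the geometries and exchange the level. Side by side, the barrier in electronic energy above the separated molecules in the gas phase, always with the saddle point and the minima on both sides as optimised at B3LYP-D3(BJ)/def2-SVP, comes to 14.4 kcal/mol at B3LYP-D3(BJ)/def2-SVP, 18.5 kcal/mol at B3LYP-D3(BJ)/def2-TZVP, 17.2 kcal/mol at M06-2X/6-31G(d), 22.0 kcal/mol at ωB97X-D/def2-TZVP and 19.7 kcal/mol at ωB97M-V/def2-TZVP. Set against the geometry's own level, in electronic energy in the gas phase, the change from B3LYP-D3(BJ)/def2-SVP to B3LYP-D3(BJ)/def2-TZVP//B3LYP-D3(BJ)/def2-SVP raises the barrier, counted from the separated molecules, by 4.1 kcal/mol. Likewise, in electronic energy in the gas phase, the change from B3LYP-D3(BJ)/def2-SVP to M06-2X/6-31G(d)//B3LYP-D3(BJ)/def2-SVP raises the barrier, counted from the separated molecules, by 2.8 kcal/mol. In the same comparison, in electronic energy in the gas phase, the change from B3LYP-D3(BJ)/def2-SVP to ωB97X-D/def2-TZVP//B3LYP-D3(BJ)/def2-SVP raises the barrier, counted from the separated molecules, by 7.6 kcal/mol.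

Solvent comes last, through two continuum models for each of two media. For the first medium, at B3LYP-D3(BJ)/def2-SVP, in electronic energy, a conductor-like polarizable continuum model of acetonitrile in place of the gas phase raises the barrier, counted from the separated molecules, by 1.7 kcal/mol. With its second model, at B3LYP-D3(BJ)/def2-SVP, in electronic energy, the SMD (solvation model based on density) continuum model of acetonitrile in place of the gas phase moves the barrier, counted from the separated molecules, by 0.5 kcal/mol: the two values count as about the same. For the other medium, at B3LYP-D3(BJ)/def2-SVP, in electronic energy, a conductor-like polarizable continuum model of toluene in place of the gas phase moves the barrier, counted from the separated molecules, by 1.0 kcal/mol: the two values count as about the same. With its second model, at B3LYP-D3(BJ)/def2-SVP, in electronic energy, the SMD (solvation model based on density) continuum model of toluene in place of the gas phase moves the barrier, counted from the separated molecules, by 0.2 kcal/mol: the two values count as about the same.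

Finally, where does the step lead? The step has a reaction energy that comes to -14.3 kcal/mol in electronic energy between the minima at the two ends of the path at ωB97M-V/def2-TZVP//B3LYP-D3(BJ)/def2-SVP in the gas phase. The path also shows a reaction energy that comes to -7.9 kcal/mol in electronic energy between the minima at the two ends of the path at B3LYP-D3(BJ)/def2-SVP in the gas phase.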